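`[H]/N=[CH:6]/[O:5][CH2:8][CH:7]=[O:2]`

Let us write the bond changes on the board before anything else. O2-H6 forms. C6-H6 breaks, and O5-C8 breaks as well. Around these, C6-O5 rises to a double bond, C8-C7 rises to a double bond, and C7-O2 drops to a single bond. The starting molecule is `[H]/N=[CH:6]/[O:5][CH2:8][CH:7]=[O:2]`. In it H6 is attached to C6, the carbon that also carries the imine nitrogen and O5. O5 leads on to the methylene carbon C8, and C8 is joined to the aldehyde carbon C7 with its oxygen O2. The products are `[OH:2][CH:7]=[CH2:8]` and `N=[C:6]=[O:5]`, so one molecule falls into two fragments in this step. If we trace the reacting atoms at the saddle point, H6, O2, C7, C8, O5 and C6, we find that they form a ring of six atoms.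

Now we need an energy, and with it a convention: unless something else is named, an energy here is an electronic energy at B3LYP-D3(BJ)/def2-SVP in the gas phase, and a barrier is counted from the minimum at the reactant end of the path. The saddle point and the minima on both sides of it were optimised there, and each of the other levels is a single point on those structures. How high is the climb to this saddle point? And what does the choice of level do to that number?

We take the shifts before the barriers, beginning with the sibling level that shares the basis set. The calculation finds that in electronic energy in the gas phase, the change from B3LYP-D3(BJ)/def2-SVP to B3LYP/def2-SVP//B3LYP-D3(BJ)/def2-SVP moves the barrier, counted from the minimum at the reactant end of the path, by 0.7 kcal/mol, which counts as about the same. Then we turn to the third level on our board. Here, in electronic energy in the gas phase, the change from B3LYP-D3(BJ)/def2-SVP to ωB97M-V/def2-TZVP//B3LYP-D3(BJ)/def2-SVP raises the barrier, counted from the minimum at the reactant end of the path, by 11.3 kcal/mol.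

Now we can write the barriers themselves under the drawing, in the same order of levels: with the saddle point and the minima on both sides kept as optimised at B3LYP-D3(BJ)/def2-SVP, the barrier in electronic energy above the minimum at the reactant end of the path in the gas phase comes to 57.5 kcal/mol at B3LYP-D3(BJ)/def2-SVP, 58.2 kcal/mol at B3LYP/def2-SVP and 68.8 kcal/mol at ωB97M-V/def2-TZVP.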